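A: Read the reactant as drawn, `C=[C:8](C)[N:2](C)[CH2:9][NH2:6]`. N2 carries a methyl group, the alkene carbon C8 and the methylene C9. C9 carries the primary amino nitrogen N6. C8 bears a methyl group of its own and a terminal methylene.

B: Two channels are on record from it. Which bonds change in each?

A: In channel 1, `C=[C:8](C)[N:2](C)[CH2:9][NH2:6]>>C[N:2]=[CH2:9].C=[C:8](C)[NH2:6]`, the bond C8-N6 forms, N2-C8 breaks and C9-N6 breaks. C9-N2 rises to a double bond. The reacting atoms make a ring of four, and two molecules result.

B: And channel 2?

A: `C=[C:8]([N:2](C)[CH2:9][NH2:6])[CH3:5]>>[NH:6]=[CH2:9].C=[C:8]=[N:2]C.[CH4:5]`. Here C5 is the methyl carbon on C8 and H6 is a hydrogen on N6. C5-H6 forms, while N6-H6, C9-N2 and C5-C8 each break. C9-N6 and N2-C8 each gain double-bond character. The ring has six atoms, and three molecules result, one of them methane.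

B: What would one say from the structures alone?

A: The forecaster pictured channel 1 as a tight four-centre exchange in which bond making would compensate the bond breaking. The forecaster reasoned that channel 2 would have to stretch several bonds with scant bond formation in return. It thought the hydrogen would need to reach a distant carbon, and it thought the cumulated product would be costly. The forecaster expected that channel 1 would have the lower barrier, with a clear gap.

B: Then look at each saddle point. What measure do you use?

A: A convention is needed: by bond order is meant the Wiberg bond order in the IAO basis, at B3LYP-D3(BJ)/def2-SVP on the data set's geometries. In the four-membered ring, C8-N6 has made 67% of its change in bond order at the transition state of channel 1, and N2-C8 has made 53% of its change in bond order. The third bond stands apart: C9-N6 has made 17% of its change in bond order.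

B: How does that bond compare with the other two?

A: At the transition state of channel 1, C9-N6 is less advanced than C8-N6, and at the transition state of channel 1, N2-C8 is further along than C9-N6. Over the whole ring, the three forming and breaking bonds have made 46% of their change in bond order on average at the transition state of channel 1.

B: Now the six-membered ring.

A: For the hydrogen transfer, C5-H6 has made 32% of its change in bond order at the transition state of channel 2, and N6-H6 has made 38% of its change in bond order. For the two skeletal bonds, C9-N2 has made 70% of its change in bond order, and C5-C8 has made 69% of its change in bond order.

B: Do the two skeletal bonds differ?

A: C9-N2 and C5-C8 are about equally far along at the transition state of channel 2. Against the hydrogen transfer, at the transition state of channel 2, C5-C8 is further along than C5-H6, and at the transition state of channel 2, N6-H6 is less advanced than C9-N2. As an average, the four forming and breaking bonds have made 52% of their change in bond order on average at the transition state of channel 2.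

B: Where do the two saddle points sit, and how evenly do their bonds change?

A: The transition state is central in both channels. On evenness, the synchronicity at the transition state of channel 2, 0.78, is larger than that at the transition state of channel 1, 0.69.

B: Time for energies. Under which convention?

A: Throughout, energies are given in electronic energy at B3LYP-D3/TZVP in the gas phase, unless something else is named, and a barrier is counted from the reactant as the data set optimised it on its own. The energies are the RGD1 data set's own, at B3LYP-D3/TZVP; the set assigned each saddle point to its reaction with a trained classifier and reports no path followed from any of them at a DFT level; bond orders and charges are ours, at B3LYP-D3(BJ)/def2-SVP on the data set's geometries.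

B: What do the product sides cost?

A: The calculation gives this comparison: the reaction energy in electronic energy at B3LYP-D3/TZVP in the gas phase (between the molecules of the two sides, each as the data set optimised it on its own) on channel 1, 11.5 kcal/mol, is lower than that on channel 2, 36.2 kcal/mol.

B: And the barriers?

A: On which barrier sits where: the blind forecast that channel 1 would have the lower barrier holds: the barrier in electronic energy at B3LYP-D3/TZVP in the gas phase (above the reactant as the data set optimised it on its own) on channel 1, 69.5 kcal/mol, is lower than that on channel 2, 94.2 kcal/mol. As a difference, the barrier in electronic energy at B3LYP-D3/TZVP in the gas phase (above the reactant as the data set optimised it on its own) of channel 2 lies 24.7 kcal/mol above that of channel 1.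

B: The verdict between the two, then?

A: By the calculation, channel 1 is favoured over channel 2, of the channels that the data set holds from this reactant.

B: And the size of the gap?

A: On that, the blind forecast of 30.0 kcal/mol for the gap by which channel 1 would lie below the other, both barriers taken in electronic energy at B3LYP-D3/TZVP in the gas phase (above the reactant as the data set optimised it on its own), came out 5.3 kcal/mol too large.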